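Read the labels in `[N:4]1(CCC[C@H]1c1ccc(cc1)OCc1ccccc1F)[C@H](C(=O)N)C.C[CH2:7][Br:3]>>C[C@@H](C(N)=O)[N@+:4]1([CH2:7]C)CCC[C@H]1c1ccc(OCc2ccccc2F)cc1.[Br-:3]`: N4-C7 has to form, and C7-Br3 has to break. What happens here is a displacement of halide from an alkyl halide by a tertiary amine. In the substrate N4 carries three carbons and no charge; in the product it carries four carbons and a positive charge, and the bromine of the bromoethane stands alone as bromide. Between these two pictures lies one saddle point. You will hear several numbers called "the barrier" of that one saddle point, all of them correct. What kind of energy does each number use? From what zero is it counted? How far apart do the numbers lie?

We need a convention before any energy: barriers count from the separate molecules, as gas-phase electronic energy, unless said otherwise. The source of both energies and geometries is the neural network potential OrbMol v2. How high, then, is the saddle point? For the substrate and the bromoethane you get a barrier that comes to 27.7 kcal/mol above the separate molecules, in electronic energy. The path began from a single starting conformer.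

Free energy comes next, and it needs a word on soft vibrations. In the treatment of low modes after Grimme, each vibration's entropy lies between that of a harmonic oscillator and that of a free rotor, and the softer the vibration, the closer it comes to the rotor, while zero-point energy and enthalpy stay harmonic. What does that do to our number? You now read a barrier that comes to 42.6 kcal/mol above the separated molecules, in free energy (298 K, 1 atm, low modes after Grimme). Free energy instead of electronic energy raises the barrier measured from the isolated molecules by 14.9 kcal/mol.

Now move the zero. The substrate and the bromoethane can also be taken as one pair, and what becomes of the count then? In electronic energy the computation finds a barrier that comes to 32.1 kcal/mol above the complex of both partners, in electronic energy. Counting from the partners' complex instead of the isolated molecules adds 4.4 kcal/mol to the electronic barrier. And in free energy? There you find a barrier that comes to 34.5 kcal/mol above the partners' complex, in free energy. The potential approximates ωB97M-V in def2-TZVPD.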